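In `C/C=C(\O)[CH:9]([NH2:5])[CH2:7]O>>C/C=C(\O)[C-:9]=[NH2+:5].O[CH3:7]`, the reacting carbon C9 carries one hydrogen, H9, an amino group through N5, a hydroxymethyl group through C7, and an enol carbon. What changes in this step is this: a carbon-hydrogen bond forms, a carbon-carbon bond breaks, a carbon-hydrogen bond breaks and a carbon-nitrogen single bond becomes a double bond; the class of this step holds steps that start from one molecule, taken from two public data sets and computed anew, that share one pattern of such changes with it. In the steps of one class the same bonds change and the same ones share an atom; the members have at most 10 non-hydrogen atoms. The reactant `C/C=C(\O)[CH:9]([NH2:5])[CH2:7]O` is a single open chain of five carbons: a methyl end, a carbon-carbon double bond whose inner carbon bears a hydroxyl group, then C9, then the methylene carbon C7, which bears a further hydroxyl group. One molecule gives two. C9-H9 breaks and C7-H9 forms, so H9 changes its carbon. C9-C7 breaks in the same step, which divides the chain between the reacting carbons. C9-N5 rises to a double bond. At the saddle point C9, C7 and H9 form a three-membered ring, and N5 lies outside it. The fragment that holds C7 is methanol, `[CH3:7]O`, in which C7 bears three hydrogens and its hydroxyl group. The other product, `C/C=C(\O)[C-:9]=[NH2+:5]`, is drawn with a formal negative charge on C9, which now bears no hydrogen, and a formal positive charge on N5, which keeps two hydrogens. In this class one molecule passes through the saddle point; its barriers here are measured from the minimum at the reactant end of the path, at B3LYP-D3(BJ)/def2-SVP, on that level's own geometries and harmonic frequencies, the gas ideal at 1 atm, 298.15 K. Zero-point energy, thermal enthalpy and entropy all change on the way up; the first two changes, and minus the temperature times the third, make the electronic barrier a free energy of activation. The electronic barrier of this step, 68.5 kcal/mol, becomes 62.3 kcal/mol in free energy: the correction amounts to -6.2 kcal/mol. The entropy term alone comes to -1.6 kcal/mol: a single molecule keeps its translation and nearly all its rotation on the way to the saddle point. -5.5 kcal/mol is the median correction over 89 of the class's steps, and -6.4 kcal/mol to -4.3 kcal/mol holds four in five of them; the step told here lies inside that range. With 5.5 kcal/mol taken off, the electronic barrier met the barrier in free energy within 1.2 kcal/mol in at least four of five counted steps; the same serves for a further step of the class. On this step the rule predicts 63.0 kcal/mol, the calculation finds 62.3 kcal/mol, 0.7 kcal/mol away, inside the margin.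

How often such an estimate holds was counted on some computed cases of the class; for further cases it may hold less often.

B3LYP-D3(BJ)/def2-SVP puts this step's electronic barrier too low: on the same geometries ωB97M-V/def2-TZVP gives 78.7 kcal/mol.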